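`CC(C)C[C:2](=O)[O:4]/[C:8](C)=[N:6]/C`

The bond to be made is N6-C2 and the bond to be broken is O4-C2, both read off the reaction as drawn: `CC(C)C[C:2](=O)[O:4]/[C:8](C)=[N:6]/C>>CC(C)C[C:2](=O)[N:6](C)[C:8](C)=[O:4]`. The step drawn here, read from left to right, is a Mumm rearrangement.

What is the reactant? It is one open-chain molecule, and no second partner enters the step. Its reacting atoms form the chain C2, O4, C8, N6. C2 is a carbonyl carbon: it bears a doubly bonded oxygen and an isobutyl group, and its third bond goes to O4. O4 is a bridging oxygen, singly bonded to C2 and to C8. C8 carries a methyl group and is doubly bonded to N6, and N6 carries a methyl group of its own.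

How do the two atoms of the new bond stand to each other? In the reactant, C2 and N6 are unbonded, and the path between them runs through O4 and C8. The acyl unit, which is C2 with its oxygen and its isobutyl group, has to leave O4 for N6. No bond inside that unit appears among the changes, and neither does a bond to hydrogen.

What becomes of the atoms in between? C8-O4 rises to a double bond. C8-N6 drops to a single bond.

What is new in the product? It is an imide, with two carbonyl groups on one nitrogen. N6 now bears C2, C8 and its methyl group. O4 is now the carbonyl oxygen on C8, which keeps its methyl group.

On geometries from B3LYP-D3(BJ)/def2-SVP throughout: electronic energies in the gas phase, with barriers from the reactant at its lowest located minimum. This step's barrier reads 22.8 kcal/mol at M06-2X/def2-TZVP and 20.3 kcal/mol at ωB97M-V/def2-TZVP, a move by -2.5 kcal/mol. That move has a median of -2.5 kcal/mol in its class (39 steps computed alike) and runs from -2.9 kcal/mol to -2.1 kcal/mol in eight of ten: this step lies inside that span. For a next step of this class computed alike: add the class's median to the barrier at M06-2X/def2-TZVP and allow for 0.4 kcal/mol: so near the sum came to the barrier at ωB97M-V/def2-TZVP in eight of ten or more of these steps. Tried on this step: 20.3 kcal/mol expected, 20.3 kcal/mol found at ωB97M-V/def2-TZVP: off by 0.0 kcal/mol, inside the allowance.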